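Start with what can be read off the drawing: `O=[N+]([O-])/[CH:8]=[CH:7]/[CH:9]=[CH2:4].c1cncc(C[CH:6]=[O:1])c1>>O=[N+]([O-])[C@@H:8]1[CH:7]=[CH:9][CH2:4][C@H:6](Cc2cccnc2)[O:1]1`. The nitro group sits on C8, at one end of a chain of four carbons running C8, C7, C9, C4, and C4 is a methylene end. In the second molecule O1 is doubly bonded to C6, and a methylene group joins C6 to a pyridine ring.

What must change? C4-C6 forms and C8-O1 forms, which closes a six-membered ring of C8, C7, C9, C4, C6 and O1. C7-C8 drops to a single bond, C9-C7 rises to a double bond, C4-C9 drops to a single bond and C6-O1 drops to a single bond. The step drawn here, read from left to right, is a hetero-Diels-Alder reaction of a diene with a heterodienophile.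

What could be guessed from the structures alone? The forecaster reasoned that a plain aldehyde would be a reluctant partner. It expected a barrier above that of an all-carbon case between matched partners. The forecaster reasoned that trading a carbon-carbon pi bond and a carbon-oxygen pi bond for two sigma bonds would release energy. It expected less release than in an all-carbon case because the carbon-oxygen pi bond given up would be strong. It thought the new carbon-oxygen single bond beside the nitro group would be weakened. It assumed that the ring would lose the conjugation of the nitro group with the diene.

A sceptic first asks what kind of number is meant. What follows is electronic energy at ωB97M-V/def2-TZVP on geometries from B3LYP-D3(BJ)/def2-SVP in the gas phase, with each barrier counted from the separated molecules, wherever nothing else is named. The climb then comes out as a barrier that comes to 26.3 kcal/mol above the separated molecules, in electronic energy at ωB97M-V/def2-TZVP//B3LYP-D3(BJ)/def2-SVP in the gas phase. The blind forecast of 24.0 kcal/mol for the barrier in electronic energy above the separated molecules at ωB97M-V/def2-TZVP//B3LYP-D3(BJ)/def2-SVP in the gas phase proved 2.3 kcal/mol too low.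

Where else could the count start? The two partners also form a complex, a minimum of its own. That start brings a barrier that comes to 29.7 kcal/mol above the complex of the two partners, in electronic energy at ωB97M-V/def2-TZVP//B3LYP-D3(BJ)/def2-SVP in the gas phase. How far apart do the two zeros lie for the method behind the geometries? Counted from the complex of the two partners the barrier in electronic energy at B3LYP-D3(BJ)/def2-SVP in the gas phase is 6.2 kcal/mol higher than counted from the separated molecules. One caution: in a basis of this size each partner borrows the other's basis functions once the two are close, which lowers the complex and the transition state by a few kcal/mol against the separated molecules (basis-set superposition).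

A further doubt remains: what happens when only the method changes and the structures stay as they are? With the saddle point and the minima on both sides kept as optimised at B3LYP-D3(BJ)/def2-SVP, the barrier in electronic energy above the separated molecules in the gas phase comes to 21.2 kcal/mol at B3LYP-D3(BJ)/def2-SVP, 22.8 kcal/mol at M06-2X/6-31G(d), 18.7 kcal/mol at PBE0-D3(BJ)/def2-SVP, 26.3 kcal/mol at ωB97X-D/6-311+G(d,p) and 26.3 kcal/mol at ωB97M-V/def2-TZVP. Each replacement can be set against the method behind the geometries. Starting with the first alternative, from B3LYP-D3(BJ)/def2-SVP to M06-2X/6-31G(d)//B3LYP-D3(BJ)/def2-SVP the barrier, counted from the separated molecules, rises by 1.6 kcal/mol; both barriers are in electronic energy in the gas phase. The second alternative has a shift of its own: from B3LYP-D3(BJ)/def2-SVP to PBE0-D3(BJ)/def2-SVP//B3LYP-D3(BJ)/def2-SVP the barrier, counted from the separated molecules, falls by 2.5 kcal/mol; both barriers are in electronic energy in the gas phase. The third completes the comparison: from B3LYP-D3(BJ)/def2-SVP to ωB97X-D/6-311+G(d,p)//B3LYP-D3(BJ)/def2-SVP the barrier, counted from the separated molecules, rises by 5.1 kcal/mol; both barriers are in electronic energy in the gas phase.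

Where does the step lead? It ends at the ring `O=[N+]([O-])[C@@H]1C=CC[C@H](Cc2cccnc2)O1`. The calculation reports a reaction energy of -26.3 kcal/mol between the minima at the two ends of the path, in electronic energy at ωB97M-V/def2-TZVP//B3LYP-D3(BJ)/def2-SVP in the gas phase. The geometry's method yields a reaction energy of -23.1 kcal/mol between the minima at the two ends of the path, in electronic energy at B3LYP-D3(BJ)/def2-SVP in the gas phase. The step also has a reaction energy of -29.9 kcal/mol between the separate, relaxed molecules of the two sides, in electronic energy at ωB97M-V/def2-TZVP//B3LYP-D3(BJ)/def2-SVP in the gas phase. The blind forecast of -15.0 kcal/mol for the reaction energy in electronic energy between the separate, relaxed molecules of the two sides at ωB97M-V/def2-TZVP//B3LYP-D3(BJ)/def2-SVP in the gas phase proved 14.9 kcal/mol too high.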